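In the reaction as drawn, `CC/[C:3]([CH:5]=[CH2:6])=[CH:2]/[C:8](C)=[C:7]=O>>CC[C:3]1=[CH:5][CH2:6][C:7](=O)[C:8](C)=[CH:2]1`, an ethyl group and the vinyl group C5-C6 sit on C3, a methyl group sits on C8, and the oxygen sits on C7, the central carbon of the ketene. As drawn, from left to right, this step is a six-electron ring closure of a dienylketene to a cyclohexa-2,4-dienone. The reactant is an open chain of six carbons running from C6 to C7, with the carbon-carbon double bonds C5-C6, C2-C3 and C7-C8 and the carbon-oxygen double bond at its C7 end. At the C2-C3 double bond, the vinyl group and C8 are drawn cis to each other. C6 is a terminal methylene, and C2 and C5 each bear one hydrogen. The product is a ketone with a carbocycle of six ring atoms and two ring double bonds. Around the ring, the atoms run C3, C5, C6, C7, C8, C2. The new bond is C7-C6, which joins the methylene end of the vinyl group to the ketene carbon and closes the ring. No bond of the reactant is lost outright. C5-C6, C2-C3 and C7-C8 each drop to a single bond, while C3-C5 and C8-C2 each rise to a double bond. In the product, C6 is a ring methylene between C5 and C7, and C7 is the ketone carbon. Only the level of the energy changes: the geometries are those of B3LYP-D3(BJ)/def2-SVP; electronic energies in the gas phase are used throughout; each reaction energy is taken between the reactant and the product, each at its lowest located minimum. For this step the calculation gives a reaction energy of -30.7 kcal/mol at M06-2X/def2-TZVP and of -32.6 kcal/mol at ωB97M-V/def2-TZVP, a shift of -1.9 kcal/mol. Within the class, over 127 counted steps, the same change of level shifts the reaction energy by -2.3 kcal/mol in the median, by -3.1 kcal/mol to -1.8 kcal/mol in eight of ten; this step is among those counted and lies inside that span. Given a further step of the class, the class's rule gives its reaction energy at ωB97M-V/def2-TZVP as the one at M06-2X/def2-TZVP less 2.3 kcal/mol, usually to within 0.8 kcal/mol (how far the span above reaches from its median); it is the shift's spread that the margin measures: how near either level comes to the true value is another matter. On this step: -30.7 kcal/mol less 2.3 kcal/mol gives -33.0 kcal/mol; the value computed at ωB97M-V/def2-TZVP is -32.6 kcal/mol; the difference, 0.4 kcal/mol, is inside the margin.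

How often such an estimate holds was counted on some computed cases of the class; for further cases it may hold less often.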